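Which groups sit on or next to the reacting atoms of `CC(=O)/[CH:9]=[N+:8](/C)[CH2-:6].O=C1OC(=O)[CH:4]=[CH:1]1>>CC(=O)[C@@H:9]1[N:8](C)[CH2:6][C@H:4]2C(=O)OC(=O)[C@@H:1]12`?

As drawn, from left to right, this step is a 1,3-dipolar cycloaddition of an azomethine ylide to an alkene.

The ylide is the open-chain molecule, with C9, N8 and C6 in a row. C9 carries one hydrogen and an acetyl group, whose carbonyl carbon stands directly beside C9. N8 carries a methyl group and the formal positive charge. C6 is a methylene end with the formal negative charge.

And the alkene? It is maleic anhydride, a five-membered ring of two carbonyl carbons, one ring oxygen, C1 and C4. C1 and C4 are joined by the double bond, each carries one hydrogen, and each stands next to one carbonyl group of the ring.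

What stands on the product side? One bicyclic molecule. A new five-membered ring runs through C9, N8, C6, C4 and C1, and it shares C1-C4 with the anhydride ring. N8 is now a tertiary amine nitrogen in that ring.

Which bonds are new, and which are gone? Two bonds form: C9-C1 and C6-C4. C1-C4 drops to a single bond. The double bond drawn at N8 is lost, and both formal charges are absent from the product.

What does the product drawing add at the reacting atoms? C9, C1 and C4 are drawn as stereocentres, each bearing one hydrogen.

The geometries, the harmonic frequencies and the energies all come from one level, B3LYP-D3(BJ)/def2-SVP in the gas phase; a reaction energy here is the product side's energy less the reactant side's, taken between the separate, relaxed molecules of the two sides; the class is one in which two molecules become one; 298.15 K, every species an ideal gas at 1 atm.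

For this step the calculation gives a reaction energy of -53.1 kcal/mol in electronic energy and of -35.8 kcal/mol in free energy: its correction is +17.3 kcal/mol.

+14.0 kcal/mol is the entropy term by itself: two freely moving molecules have become one, which trades translation and rotation for vibration; the remaining +3.3 kcal/mol of the correction comes from zero-point energy and thermal enthalpy.

For the 22,021 computed steps of whatever class in which two molecules become one, the largest with 28 non-hydrogen atoms, the middle one of the corrections is +18.1 kcal/mol; four in five stay between +16.1 kcal/mol and +19.7 kcal/mol; for a step whose class is not counted, that gives: electronic reaction energy plus 18.1 kcal/mol, margin 2.0 kcal/mol. That count is mostly of cycloadditions, though, and a whole class of any kind can lie outside its margin, often at about 15 kcal/mol.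

Counting this class alone, 449 steps give a median correction of +18.7 kcal/mol, four in five between +17.6 kcal/mol and +19.7 kcal/mol; this step's own correction lies under that range.

To estimate the reaction energy in free energy of a further step of this class, add 18.7 kcal/mol to its electronic reaction energy and allow 1.1 kcal/mol, that range's farthest reach from its median; what the margin covers is the correction's spread, not the error of a reaction energy.

This step by the coarser rule: -35.0 kcal/mol, against -35.8 kcal/mol from the calculation, a gap of 0.8 kcal/mol, inside that rule's margin of 2.0 kcal/mol.

By the class's median, -53.1 kcal/mol plus 18.7 kcal/mol, the estimate for this step is -34.4 kcal/mol: a gap of 1.4 kcal/mol to the computed -35.8 kcal/mol, outside the class's margin of 1.1 kcal/mol; of the two the rule by the count of molecules lands nearer.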